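Picture yourself handed two drawings and nothing else. The forecaster thought first of a cycloaddition in which a four-carbon diene unit adds across a double bond. Let me set the cast before we follow that thought: partner A is `CO[C:4]1=[CH:1][CH:2]=[CH:3]C1`, which bears C1, C2, C3 and C4, and partner B is `N#C/[CH:5]=[CH:9]/C#N`, which bears C5 and C9. Look at `CO[C:4]1=[CH:1][CH:2]=[CH:3]C1`. It is a five-membered ring, and the methoxy group stands on C4. In `N#C/[CH:5]=[CH:9]/C#N` each of the two central carbons bears a cyano group, and the two cyano groups stand across the double bond from one another. The drawn product is `CO[C@:4]12C[C@H:3]([CH:2]=[CH:1]1)[C@@H:9](C#N)[C@@H:5]2C#N`. What has to happen? C4-C5 forms and C3-C9 forms, while C1-C2 rises to a double bond and C1-C4, C2-C3 and C5-C9 drop to single bonds.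

Now the reasoning. The forecaster reasoned that the methoxy group would act as a donor and raise the filled frontier orbital of the diene. It reasoned that the two cyano groups would pull the empty orbital of the other molecule down. The forecaster concluded that the two should pair well, so the barrier was expected to lie clearly below that of an unsubstituted pair.

What about the two new bonds? The forecaster argued that a donor at one end of the diene should push the largest frontier coefficient to the opposite end, which would be C3. It expected C3-C9 to be the shorter of the two forming bonds at the saddle point. The forecaster thought that bonding to C4 should trail, since that carbon would become quaternary and carries the donor. The two cyano-bearing carbons were expected to differ little in their demand, so the forecaster assumed that the diene alone would set the imbalance.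

And the place of the saddle point along the way? The forecaster reasoned that two sigma bonds made from two pi bonds should release a good deal of energy. With a low barrier as well, it expected an early transition state with the forming bonds still long.

That is all one has from the drawings. Now turn to the geometry, where the reacting atoms form a ring of six. How long is the bond at the methoxy-bearing carbon? The optimised saddle point has C4-C5 at 2.32 Å at the transition state. On this distance, the forecast of 2.45 Å for C4-C5 came out 0.13 Å too long, which counts as a hit. The other new bond comes out as C3-C9 at 2.07 Å. The forecast of 2.10 Å for C3-C9 came out 0.03 Å too long, which counts as a hit. For scale, you can set beside these C4-C5 at 1.60 Å at the product end of the path and C3-C9 at 1.58 Å.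

Lengths are one way of looking; bond orders are another, and they need a definition: bond orders are Wiberg bond orders in the IAO basis and charges are IAO charges, at B3LYP-D3(BJ)/def2-SVP. In the calculation, C4-C5 has covered 31% of the way to its product bond order at the transition state, and C3-C9 has covered 49% of the way to its product bond order. The path itself is simple to describe: along the path the bonds change in one stage. Does charge move between the two molecules? It does: partner A has given up 0.32 e of charge at the transition state, and partner B has taken up 0.32 e of charge at the transition state.

How far along, then, does the saddle point lie? Here you have one figure to go by: on average the two forming bonds stand at 40% of their change in bond order at the transition state. As for its place on the path, the blind forecast that the transition state would be early holds: the saddle point is early.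

Only the energies remain, and you need the convention for them: barriers are counted from the separated molecules; unless something else is named they are given in electronic energy, in the gas phase, at ωB97M-V/def2-TZVP//B3LYP-D3(BJ)/def2-SVP. Where does the reaction end up? The computed balance is a reaction energy of -30.2 kcal/mol in electronic energy between the separate, relaxed molecules of the two sides at ωB97M-V/def2-TZVP//B3LYP-D3(BJ)/def2-SVP in the gas phase. The climb can be taken apart at the level of the geometry. It takes 18.4 kcal/mol of electronic energy to distort partner A into its transition-state shape at B3LYP-D3(BJ)/def2-SVP in the gas phase. It takes 13.8 kcal/mol of electronic energy to distort partner B into its transition-state shape at B3LYP-D3(BJ)/def2-SVP in the gas phase. Against these stands an electronic interaction energy of -28.9 kcal/mol between the two distorted partners at the transition state at B3LYP-D3(BJ)/def2-SVP in the gas phase. At that same level of the geometry the result is a 3.2 kcal/mol barrier in electronic energy above the separated molecules at B3LYP-D3(BJ)/def2-SVP in the gas phase. And how high is the climb with the refined energies? The calculation finds a 7.7 kcal/mol barrier in electronic energy above the separated molecules at ωB97M-V/def2-TZVP//B3LYP-D3(BJ)/def2-SVP in the gas phase. Set against that number, the blind forecast of 10.0 kcal/mol for the barrier in electronic energy above the separated molecules at ωB97M-V/def2-TZVP//B3LYP-D3(BJ)/def2-SVP in the gas phase came out 2.3 kcal/mol too high.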